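Look at the two molecules before you think about any energy. The first is `Cl[C:5]#[N+:2][O-:6]`: a chlorine sits on C5, C5 is triply bonded to N2 as drawn, and N2 carries the formal positive charge beside the negative O6. The second is `O=C1CC[CH:9]=[C:7]1Br`: a five-membered ring holding a ketone, with the bromine on C7 and a lone hydrogen on C9. Where does the carbonyl carbon sit? Directly next to C7, so C7 has the bromine and the carbonyl group as neighbours, while C9 is joined to a methylene group of the ring.

Now read the product, `O=C1CC[C@@H:9]2[O:6][N:2]=[C:5](Cl)[C@:7]12Br`. C5-C7 forms and O6-C9 forms. C5-N2 drops to a double bond and C7-C9 drops to a single bond. At the transition state the reacting atoms make a ring of five atoms. The product holds two fused rings, and C7 ends with four heavy neighbours.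

What is open? How high is the saddle point over the two molecules, and does that height depend on the kind of energy you quote? You need a convention to start with: energies are given in electronic energy at ωB97M-V/def2-TZVP//B3LYP-D3(BJ)/def2-SVP in the gas phase, unless something else is named, and a barrier is counted from the separated molecules.

On that footing the calculation finds a barrier in electronic energy above the separated molecules at ωB97M-V/def2-TZVP//B3LYP-D3(BJ)/def2-SVP in the gas phase that comes to 8.5 kcal/mol. That is the bare number, and you now walk away from it one kind of energy after the other.

Zero-point energy is the vibrational energy that a molecule keeps even in its ground vibrational state. What does it do to this step? The frequencies say that going from electronic energy to electronic energy with zero-point energy at B3LYP-D3(BJ)/def2-SVP in the gas phase moves the barrier, counted from the separated molecules, by 0.8 kcal/mol, which counts as about the same. The next station is thermal: going from electronic energy to enthalpy at B3LYP-D3(BJ)/def2-SVP in the gas phase moves the barrier, counted from the separated molecules, by 0.1 kcal/mol, which counts as about the same.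

And the free energy? For this kind, going from electronic energy to free energy (harmonic, 1 atm) at B3LYP-D3(BJ)/def2-SVP in the gas phase raises the barrier, counted from the separated molecules, by 14.8 kcal/mol. With that correction the same saddle point shows a barrier in free energy (harmonic, 1 atm) above the separated molecules at ωB97M-V/def2-TZVP//B3LYP-D3(BJ)/def2-SVP in the gas phase that comes to 23.4 kcal/mol.

Two choices remain inside the free energy. One is the handling of the low modes, and with it you get a barrier in free energy (low modes after Grimme, 1 atm) above the separated molecules at ωB97M-V/def2-TZVP//B3LYP-D3(BJ)/def2-SVP in the gas phase that comes to 22.5 kcal/mol. The other is the standard state; keeping the harmonic treatment, the computed value is a barrier in free energy (harmonic, 1 M) above the separated molecules at ωB97M-V/def2-TZVP//B3LYP-D3(BJ)/def2-SVP in the gas phase that comes to 21.5 kcal/mol. Which number comes out when you make both choices at once? Then this one step has a barrier in free energy (low modes after Grimme, 1 M) above the separated molecules at ωB97M-V/def2-TZVP//B3LYP-D3(BJ)/def2-SVP in the gas phase that comes to 20.6 kcal/mol.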